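Student: When somebody quotes a barrier for this cycloaddition, how far does the number depend on the level named beside it?

Tutor: Let us begin with the two molecules as drawn. The diene `FC(F)(F)/[CH:9]=[CH:7]/[CH:2]=[CH2:6]` is a chain of four carbons, C6, C2, C7 and C9. C6 is an unsubstituted methylene end, and C9 at the other end carries the trifluoromethyl group. The second molecule, `N#C/[CH:3]=[CH:8]\C#N`, has one carbon-carbon double bond, C3-C8, and each of its two carbons bears a cyano group, both on the same side of the double bond.

To reach the product `N#C[C@H:3]1[CH2:6][CH:2]=[CH:7][C@@H:9](C(F)(F)F)[C@H:8]1C#N`, two new bonds are needed. C6-C3 forms at the methylene end, and C9-C8 forms at the end with the trifluoromethyl group. Inside the diene, C6-C2 drops to a single bond and so does C7-C9, while C2-C7 rises to a double bond. C3-C8 drops to a single bond as well. The product is a cyclohexene, in which the carbon with the trifluoromethyl group stands next to one of the two carbons that bear a cyano group. At the saddle point the reacting atoms form a ring of six atoms, and its shape is endo.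

Now to your question, which splits into several. How high is the barrier at the level that found the structures? What do the other two levels give as single points? Which way, and by how much, does each differ from the starting level?

One convention comes ahead of any energy: the level is B3LYP-D3(BJ)/def2-SVP in the gas phase and the energies are given in electronic energy, unless something else is named; a barrier is counted from the separated molecules.

For the height, keeping the structures of the saddle point and of the minima on both sides as B3LYP-D3(BJ)/def2-SVP gave them, the barrier in electronic energy above the separated molecules in the gas phase is 13.0 kcal/mol at B3LYP-D3(BJ)/def2-SVP, 11.1 kcal/mol at PBE0-D3(BJ)/def2-SVP and 21.3 kcal/mol at ωB97X-D/def2-TZVP.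

The reaction energies deserve a paragraph of their own. The geometry's own level yields a reaction energy of -43.0 kcal/mol in electronic energy between the separate, relaxed molecules of the two sides at B3LYP-D3(BJ)/def2-SVP in the gas phase. Next in the same order stands a reaction energy of -53.5 kcal/mol in electronic energy between the separate, relaxed molecules of the two sides at PBE0-D3(BJ)/def2-SVP//B3LYP-D3(BJ)/def2-SVP in the gas phase. The third level returns a reaction energy of -43.9 kcal/mol in electronic energy between the separate, relaxed molecules of the two sides at ωB97X-D/def2-TZVP//B3LYP-D3(BJ)/def2-SVP in the gas phase.

What remains is the difference of each barrier against the starting level. Computed for this one saddle point, going from B3LYP-D3(BJ)/def2-SVP to PBE0-D3(BJ)/def2-SVP//B3LYP-D3(BJ)/def2-SVP, in electronic energy in the gas phase, lowers the barrier, counted from the separated molecules, by 2.0 kcal/mol. For the remaining level, going from B3LYP-D3(BJ)/def2-SVP to ωB97X-D/def2-TZVP//B3LYP-D3(BJ)/def2-SVP, in electronic energy in the gas phase, raises the barrier, counted from the separated molecules, by 8.3 kcal/mol.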